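`[H]/N=[C:5](\[N:3]=[C:2](\N)O)[CH2:7]O`

The bonds to be made and broken, C7-C2 and C7-C5 respectively, belong to this reaction as drawn: `[H]/N=[C:5](\[N:3]=[C:2](\N)O)[CH2:7]O>>N=[C:5]=[N:3][C:2](N)(O)[CH2:7]O`. The steps classed with this one are steps that start from one molecule, taken from two public data sets and computed anew; they share one pattern of bonds with it: a carbon-carbon bond forms, a carbon-carbon bond breaks, a carbon-nitrogen single bond becomes a double bond and a carbon-nitrogen double bond becomes a single bond. For the class it counts which bonds change and which of them share an atom, nothing else in the molecule; no member has more than 10 non-hydrogen atoms. The reactant is one open-chain molecule with the atom sequence C7, C5, N3, C2. C7 is a methylene carbon bearing a hydroxyl group. C5 bears, besides C7 and N3, an imine nitrogen that carries one hydrogen and is joined to C5 by a double bond. N3 is bonded to C5 by a single bond and to C2 by a double bond, and it carries no hydrogen. C2 bears an amino group and a second hydroxyl group. In this step C7-C5 breaks and C7-C2 forms. C5-N3 rises to a double bond and C2-N3 drops to a single bond. At the saddle point the reacting atoms C7, C5, N3 and C2 form a ring of four atoms. The product is a carbodiimide: C5 now bears two double bonds, one to the imine nitrogen and one to N3, and C2 bears four single bonds, to N3, C7, the amino group and the hydroxyl group. The two barriers are taken from the minimum at the reactant end of the path; one level serves throughout, B3LYP-D3(BJ)/def2-SVP in the gas phase, for geometries and harmonic frequencies too; in this class one molecule passes through the saddle point. Zero-point energy is what a molecule's vibrations keep at absolute zero; a barrier takes in its change from starting point to saddle point. In electronic energy the barrier is 83.1 kcal/mol, with zero-point energy 80.0 kcal/mol: this step's correction comes to -3.1 kcal/mol. 139 of this class's steps give a median correction of -2.6 kcal/mol; their middle four fifths span -3.7 kcal/mol to -1.7 kcal/mol; the step told here lies inside that range. On a further step of the class take 2.6 kcal/mol off the electronic barrier and keep a margin of 1.1 kcal/mol: that held in at least four of five counted steps. Here: 83.1 kcal/mol less 2.6 kcal/mol leaves 80.5 kcal/mol, against 80.0 kcal/mol computed: 0.5 kcal/mol apart, inside the margin.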